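In `O=[N+]([O-])c1ccc([N+:2](=[CH2:5])[CH-:7]/[CH:4]=[CH:3]\[CH3:6])cc1>>O=[N+]([O-])c1ccc([N:2]([CH3:5])/[CH:7]=[CH:4]\[CH:3]=[CH2:6])cc1`, the bond to be made is H6-C5 and the bond to be broken is H6-C6. As drawn, from left to right, this step is a [1,6] shift of hydrogen from a methyl group, cis to the dipole on the far carbon of the vinyl group, to the methylene end of a vinyl azomethine ylide, giving an N-methyl-1-aminodiene. In the reactant, N2 has three carbon neighbours: C5, joined to it by a double bond; C7, joined to it by a single bond; and one carbon of a six-membered benzene ring, which carries a nitro group para to N2. As drawn, N2 bears a positive formal charge and C7 a negative one, while the nitro group has its own pair of opposite formal charges. C5 is a methylene carbon with two hydrogens. C7 bears one hydrogen and is bonded to C4. C4 and C3 each bear one hydrogen and are joined by a double bond, and C7 and C6 stand cis across the C3-C4 bond. C6 is a methyl carbon, and H6 is one of its three hydrogens. The chain between the two reacting carbons runs C5, N2, C7, C4, C3, C6. In the product, C5 is a methyl carbon on N2 that holds the former H6, C6 is a terminal methylene carbon with two hydrogens, and N2 and C7 carry no formal charge. The new double bonds are C6-C3 and C4-C7, and the bonds C3-C4 and N2-C5 are now single. Gas phase, electronic energies, barriers from the reactant at its lowest located minimum; the geometries come from B3LYP-D3(BJ)/def2-SVP. This step's barrier is 4.4 kcal/mol at B3LYP/def2-SVP and 2.9 kcal/mol at B3LYP-D3(BJ)/def2-SVP: it moves by -1.5 kcal/mol. Computed alike, 127 steps of its class show a median move of -1.5 kcal/mol; eight of ten of those steps lie between -2.2 kcal/mol and -0.2 kcal/mol: this step lies inside that span. For a next step of this class computed alike, add the class's median to its barrier at B3LYP/def2-SVP and allow 1.3 kcal/mol either way for the barrier at B3LYP-D3(BJ)/def2-SVP: of the steps counted, eight of ten or more bear that out. The bare distance between this step's two barriers is 1.5 kcal/mol; once the median is added the distance is 0.0 kcal/mol (the sum: 2.9 kcal/mol): within the allowance. The 127 steps counted include this step.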